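Notes to self, this step: `CC[C:7](/[CH:6]=[C:5](/C)[O:1][C:4](C)=O)=[N:8]\C>>CC/[C:7](=[CH:6]/[C:5](C)=[O:1])[N:8](C)[C:4](C)=O`. On the left, O1 carries an acetyl group: C4 is its carbonyl carbon, with a methyl group of its own. O1 is bonded to C5, which bears a methyl group and is double-bonded to C6. C6 has one hydrogen and is bonded to C7. C7 bears an ethyl group and is double-bonded to N8, and N8 carries a methyl group. The reactant is an enol ester whose alkene carbon C6 is attached to an imine carbon. As drawn, from left to right, this step is a 1,5-shift of an acyl group from oxygen to nitrogen. The product is a ketone: O1 is the carbonyl oxygen on C5, and C5 also carries its methyl group and C6. The alkene of the product is C7-C6, and C7 holds the amide nitrogen N8. New on the product side is N8-C4, and O1-C4 is gone. C7-C6 rises to a double bond, and C5-O1 rises to a double bond. N8-C7 drops to a single bond, and C6-C5 drops to a single bond. On the right, N8 has three carbon neighbours: C7, C4 and its methyl carbon. Both levels are run on one set of geometries, from B3LYP-D3(BJ)/def2-SVP; reaction energies are differences between the reactant and the product, each at its lowest located minimum; all energies are electronic energies in the gas phase. From B3LYP-D3(BJ)/def2-SVP to B3LYP-D3(BJ)/def2-TZVP this step's reaction energy goes from -12.3 kcal/mol to -11.0 kcal/mol: the reaction energy shifts by +1.3 kcal/mol. Among the 156 steps counted for this class, the shift has its median at +1.5 kcal/mol; +0.6 kcal/mol to +2.4 kcal/mol holds eight of ten; this step is among those counted and lies inside that span. For a further step in this class, add 1.5 kcal/mol to its reaction energy at B3LYP-D3(BJ)/def2-SVP to estimate the one at B3LYP-D3(BJ)/def2-TZVP, usually to within 0.9 kcal/mol, as far as that span reaches from the median; such a margin covers the move from one level to the other and says nothing of the error left at the second. Applied to this step, the rule turns -12.3 kcal/mol into -10.8 kcal/mol (plus 1.5 kcal/mol); at B3LYP-D3(BJ)/def2-TZVP the calculation gives -11.0 kcal/mol; the difference, 0.2 kcal/mol, is inside the margin.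

How often such an estimate holds was counted on some computed cases of the class; for further cases it may hold less often.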